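`C[Si](C)(C)[N:6]=[N+:5]=[N-:9].C[C:2](C)=[CH2:7]`

The reacting atoms close a ring of five: N6, N5 and N9 from the azide, C2 and C7 from the alkene. The azide is `C[Si](C)(C)[N:6]=[N+:5]=[N-:9]`, in which N6 carries the trimethylsilyl group, N5 is the central nitrogen with the formal positive charge and N9 is the terminal nitrogen with the formal negative charge. The alkene is `C[C:2](C)=[CH2:7]`, where C2 bears two methyl groups and C7 is the methylene end.

What has to happen to reach `C[Si](C)(C)[N:6]1[N:5]=[N:9][CH2:7][C:2]1(C)C`? N6-C2 forms and N9-C7 forms. In the drawn structures N6-N5 drops to a single bond and C2-C7 drops to a single bond. The silylated nitrogen ends up next to the carbon with the two methyl groups, and the terminal nitrogen ends up on the methylene carbon.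

Three things are open. Where do the two pairs of atoms stand at the start of the stretch in which the bonds change, and what is the energy there? Where on that stretch does the transition state lie, and how high is it? Does the path pass through any intermediate?

Two conventions come ahead of the numbers. For the energies, barriers are counted from the complex of the two partners; unless something else is named they are given in electronic energy, in the gas phase, at B3LYP-D3(BJ)/def2-SVP. For the bonding, charges are IAO charges and bond orders are Wiberg bond orders in the IAO basis.

Look at the two nitrogen-carbon contacts near the reactant end of the path. In the calculation, 5% into the stretch of the path in which the bonds change, the electronic energy at B3LYP-D3(BJ)/def2-SVP in the gas phase stands at 13.9 kcal/mol above the complex of the two partners; N6-C2 is 2.50 Å long (bond order 0.06), N9-C7 is 2.50 Å long (0.06).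

Next, the top of the profile. How far along the stretch is it found? According to the computed path, the transition state lies at 44% of the stretch of the path in which the bonds change. There, 44% into the stretch of the path in which the bonds change, the electronic energy at B3LYP-D3(BJ)/def2-SVP in the gas phase stands at 24.3 kcal/mol above the complex of the two partners; N6-C2 is 2.17 Å long (bond order 0.32), N9-C7 is 2.07 Å long (0.42). As to its character, judged by how far the bond changes have come, the transition state is early.

How high is the climb as a whole? At the level of the geometry the saddle point gives a 24.3 kcal/mol barrier in electronic energy above the complex of the two partners at B3LYP-D3(BJ)/def2-SVP in the gas phase. A single-point energy on the same geometries yields a 28.5 kcal/mol barrier in electronic energy above the complex of the two partners at ωB97M-V/def2-TZVP//B3LYP-D3(BJ)/def2-SVP in the gas phase.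

When does each of the two new bonds reach the middle of its change? On the side of the silylated nitrogen, N6-C2 reaches half of its change at 56% of the stretch of the path in which the bonds change. On the side of the terminal nitrogen, N9-C7 reaches half of its change at 50% of that stretch.

Is there a resting place between the partners and the ring? On this question, the path runs in one stage.

What remains is the product end, where the thing to look at is again the two nitrogen-carbon bonds and the energy relative to the starting complex. Near the end of the computed path, 97% into the stretch of the path in which the bonds change, the electronic energy at B3LYP-D3(BJ)/def2-SVP in the gas phase stands at 5.0 kcal/mol below the complex of the two partners; N6-C2 is 1.65 Å long (bond order 0.86), N9-C7 is 1.52 Å long (0.97).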